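`CC[n:2]1[n:5][c:8](-c2ccc(F)cc2)[o:9][c:6]1=O`

The reactant is a five-membered ring. An ethyl group sits on N2, a fluorophenyl group sits on C8, and C6 carries an exocyclic carbonyl oxygen. O9 bridges C6 and C8, and N2 is bonded to N5 and C6. The step as drawn runs `CC[n:2]1[n:5][c:8](-c2ccc(F)cc2)[o:9][c:6]1=O>>CC[N-:2][N+:5]#[C:8]c1ccc(F)cc1.O=[C:6]=[O:9]`. As drawn, from left to right, this step is a loss of carbon dioxide from a 1,3,4-oxadiazol-2(3H)-one to a nitrile imine. Two bonds break, C8-O9 and N2-C6. O9 stays on C6, and these two atoms leave with the carbonyl oxygen as carbon dioxide. The other product is an open chain: C8, still bearing the fluorophenyl group, shares a triple bond with N5, which carries a positive formal charge, and N2, still bearing the ethyl group, carries a negative one.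

How high is the saddle point between these two ends? Does that height stay one figure when one kind of energy replaces another? From which minimum does the count start, and where does the step end?

Read every energy as electronic energy at ωB97M-V/def2-TZVP on geometries from B3LYP-D3(BJ)/def2-SVP in the gas phase unless the sentence names something else, and every barrier as measured from the reactant at its lowest located minimum. The climb to the saddle point comes out as a 60.2 kcal/mol barrier at ωB97M-V/def2-TZVP//B3LYP-D3(BJ)/def2-SVP in the gas phase, in electronic energy, above the reactant at its lowest located minimum. Next in the series of energies stands a 57.1 kcal/mol barrier at ωB97M-V/def2-TZVP//B3LYP-D3(BJ)/def2-SVP in the gas phase, in electronic energy with zero-point energy, above the reactant at its lowest located minimum. The series continues with a 57.7 kcal/mol barrier at ωB97M-V/def2-TZVP//B3LYP-D3(BJ)/def2-SVP in the gas phase, in enthalpy, above the reactant at its lowest located minimum. The free energy of activation is the difference in Gibbs free energy between the transition state and the reactant, at a given temperature and standard state. The calculation then has a 55.9 kcal/mol barrier at ωB97M-V/def2-TZVP//B3LYP-D3(BJ)/def2-SVP in the gas phase, in free energy (harmonic, 1 atm), above the reactant at its lowest located minimum. The other standard state comes with a 55.9 kcal/mol barrier at ωB97M-V/def2-TZVP//B3LYP-D3(BJ)/def2-SVP in the gas phase, in free energy (harmonic, 1 M), above the reactant at its lowest located minimum. The series goes on with a 56.4 kcal/mol barrier at ωB97M-V/def2-TZVP//B3LYP-D3(BJ)/def2-SVP in the gas phase, in free energy (low modes after Grimme, 1 atm), above the reactant at its lowest located minimum. Its counterpart at the other standard state is a 56.4 kcal/mol barrier at ωB97M-V/def2-TZVP//B3LYP-D3(BJ)/def2-SVP in the gas phase, in free energy (low modes after Grimme, 1 M), above the reactant at its lowest located minimum.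

From where is the count taken? The step starts from one molecule, so there are no separated partners and no complex to choose between. The lowest minimum of the reactant is the zero of the figures so far. The minimum at the reactant end of the path is a starting point of its own, and the climb from it is a 60.2 kcal/mol barrier at ωB97M-V/def2-TZVP//B3LYP-D3(BJ)/def2-SVP in the gas phase, in electronic energy, above the minimum at the reactant end of the path.

The step carries a reaction energy of 42.7 kcal/mol at B3LYP-D3(BJ)/def2-SVP in the gas phase, in electronic energy, between the minima at the two ends of the path. The path ends with a reaction energy of 48.8 kcal/mol at ωB97M-V/def2-TZVP//B3LYP-D3(BJ)/def2-SVP in the gas phase, in electronic energy, between the minima at the two ends of the path.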